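In `C=C[N:9]=[N+:6]=[N-:2].CC(=O)OCC[C:8]#[CH:3]>>C=C[n:9]1[n:6][n:2][c:8](CCOC(C)=O)[cH:3]1`, N9-C3 forms between the substituted nitrogen of the azide and the terminal carbon of the alkyne, and N2-C8 forms between the terminal nitrogen of the azide and the internal carbon of the alkyne; no bond breaks. One reactant is vinyl azide. Its chain of three nitrogens runs N9, N6, N2, with a formal positive charge on N6 and a formal negative charge on N2, and N9 carries the vinyl group. The other reactant is an acetate ester whose alcohol part ends in a triple bond between C3 and C8. C3 bears a hydrogen, and C8 bears a methylene group, which leads through a second methylene group to the ester oxygen. The two new bonds close a five-membered ring of three nitrogens and two carbons, in the sequence N9, N6, N2, C8, C3. The product carries no formal charges. In the ring, C3 and C8 are joined as ring members, C3 keeps its hydrogen, C8 bears the ester chain, and N9 bears the vinyl group.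

The numbers of 37 reactions of our own computing, each, as drawn, a 1,3-dipolar cycloaddition of an azide to an alkyne, stand together on a card (a summary in numbers, counted over reactions of one class) of this reaction's class; without exception they pair an azide with a terminal alkyne; the card takes, of each reaction, the path that bonds the substituted carbon of the alkyne to the terminal nitrogen of the azide. What changes across the card's reactions: the group on the azide's nitrogen and the group on the methylene carbon beside a terminal triple bond; apart from that they are drawn alike. Electronic energies throughout, at ωB97M-V/def2-TZVP//B3LYP-D3(BJ)/def2-SVP in the gas phase; barriers are measured from the separated molecules. Eight of ten barriers of the card lie between 17.6 kcal/mol and 20.5 kcal/mol; the median is 19.4 kcal/mol. Tried on its own members, each left out in turn, the median of the others misses the calculated barrier by 0.8 kcal/mol on the mean; 89% of these estimates lie within two kcal/mol. For this reaction, left out of the count, the card says 19.4 kcal/mol. This reaction's barrier from the calculation itself is 20.6 kcal/mol. The range of eight in ten of the card's barriers has this one at its upper edge, within 0.1 kcal/mol of that end. The estimate is 1.2 kcal/mol too low; this miss is larger than the card's mean error, 0.8 kcal/mol. At the saddle point, for N9-C3 the card's middle eight tenths run from 2.15 Å to 2.21 Å, the card's estimate is 2.18 Å, the calculated length 2.19 Å; for N2-C8 the card's middle eight tenths run from 2.17 Å to 2.24 Å, the card's estimate is 2.20 Å, the calculated length 2.16 Å. The two forming bonds are equally long to within 0.03 Å, in the estimate and in the calculation.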